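`c1ccc([N+:5](=[CH2:7])[O-:1])cc1.O=C(C(F)(F)F)[CH:4]=[CH2:9]`

Notes for later. Two bonds to make, C7-C4 and O1-C9, in the step drawn as `c1ccc([N+:5](=[CH2:7])[O-:1])cc1.O=C(C(F)(F)F)[CH:4]=[CH2:9]>>O=C(C(F)(F)F)[C@H:4]1[CH2:7][N:5](c2ccccc2)[O:1][CH2:9]1`. The drawing has nothing marked to break outright: C7-N5 drops to a single bond and C4-C9 drops to a single bond. The step drawn here, read from left to right, is a 1,3-dipolar cycloaddition of a nitrone to an alkene.

Reading the left side atom by atom. In the nitrone `[CH2:7]=[N+:5]([O-:1])c1ccccc1`, N5 carries the phenyl ring, O1 and the methylene end C7. In the alkene `[CH2:9]=[CH:4]C(=O)C(F)(F)F`, C4 bears the trifluoroacetyl group and C9 is the bare methylene end. On the right, `O=C([C@@H:4]1[CH2:9][O:1][N:5](c2ccccc2)[CH2:7]1)C(F)(F)F` has a five-membered ring, running C4, C7, N5, O1, C9 and back to C4, with the phenyl ring still on N5 and the trifluoroacetyl group still on C4. C7 ends up bonded to C4 and O1 to C9, so the oxygen of the nitrone and the bare methylene end of the alkene are one pair that joins, and the two carbons C7 and C4 are the other. The path studied here runs through the exo, s-cis transition state, where the reacting atoms form a ring of five atoms; the reference group for the exo label is the trifluoroacetyl group.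

Two housekeeping notes before any numbers. Here the level is B3LYP-D3(BJ)/def2-SVP in the gas phase, energies are told in electronic energy and a barrier is measured from the complex of the two partners, save where something else is named. By bond order is meant the Wiberg bond order in the IAO basis, by charge the IAO charge.

Now along the path. Take the two forming bonds, C7-C4 and O1-C9: once 1% of the stretch of the path in which the bonds change lies behind, the electronic energy at B3LYP-D3(BJ)/def2-SVP in the gas phase has come to 1.0 kcal/mol above the complex of the two partners; C7-C4 measures 2.85 Å (bond order 0.06), O1-C9 measures 2.39 Å (0.13).

Where does the transition state lie? The transition state comes at 45% of the stretch of the path in which the bonds change. And what do C7-C4 and O1-C9 measure at that spot? Once 45% of the stretch of the path in which the bonds change lies behind, the electronic energy at B3LYP-D3(BJ)/def2-SVP in the gas phase has come to 5.2 kcal/mol above the complex of the two partners; C7-C4 measures 2.37 Å (bond order 0.27), O1-C9 measures 1.92 Å (0.46). How far have the two forming bonds come there, by bond order? The two forming bonds have made 36% of their change in bond order at the transition state, on average: by that measure (under 40% early, over 60% late) it is early; where it lies on the way, in per cent of the stretch, is another measure. How high is the barrier? The path has a barrier that comes to 5.2 kcal/mol above the complex of the two partners, in electronic energy at B3LYP-D3(BJ)/def2-SVP in the gas phase. Beside it stands a barrier that comes to 7.3 kcal/mol above the complex of the two partners, in electronic energy at ωB97M-V/def2-TZVP//B3LYP-D3(BJ)/def2-SVP in the gas phase. Along the path the bonds change in one stage.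

Now C7-C4 and O1-C9 again: once 96% of the stretch of the path in which the bonds change lies behind, the electronic energy at B3LYP-D3(BJ)/def2-SVP in the gas phase has come to 18.2 kcal/mol below the complex of the two partners; C7-C4 measures 1.72 Å (bond order 0.84), O1-C9 measures 1.48 Å (0.91). The point at 96% of that stretch is not the path's end: its energy stands 6.8 kcal/mol above the minimum at the product end of the path. The calculation gives a reaction energy that comes to -25.0 kcal/mol between the minima at the two ends of the path, in electronic energy at B3LYP-D3(BJ)/def2-SVP in the gas phase.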